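`CC(=O)[N-:8]/[N+:5](C)=[N:1]/C(F)(F)F.FC(F)[C:7]#[CH:2]>>CC(=O)[N:8]1[N:5](C)[N:1](C(F)(F)F)[C:7](C(F)F)=[CH:2]1`

`CC(=O)[N-:8]/[N+:5](C)=[N:1]/C(F)(F)F.Cl[C:7]#[CH:2]>>CC(=O)[N:8]1[N:5](C)[N:1](C(F)(F)F)[C:7](Cl)=[CH:2]1`

The pair shown is made of two reactions of a single class: from left to right as drawn, a 1,3-dipolar cycloaddition of an azimine to an alkyne each time.

The single change between the two structures is the group on C7: a difluoromethyl group in the difluoromethyl member, a chlorine atom in the chloro member. Each left-hand side holds two molecules. One is the azimine, common to both members, an open chain of the three nitrogens N8, N5 and N1. N8 carries an acetyl group and a negative formal charge, N5 carries a methyl group and a positive formal charge, and N1 carries a trifluoromethyl group and a double bond to N5. The other molecule is a terminal alkyne, with a triple bond between C7 and C2 and a hydrogen on C2. Each right-hand side holds one uncharged molecule, a five-membered ring with the sequence N8, N5, N1, C7, C2. The new bonds there are N1-C7 and N8-C2. N1-N5 drops to a single bond. C7-C2 is drawn as a triple bond on the left-hand side and as a double bond on the right-hand side. No link between two atoms is gone; the two formal charges are. The changed group stands directly on C7, an atom whose bonds change, on both sides of each reaction. Its neighbour on the left-hand side is C2; on the right-hand side its neighbours are C2 and N1.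

Only the medium changes; the reaction energies stay electronic and at B3LYP-D3(BJ)/def2-SVP; both reaction energies are defined alike: the difference between the separate, relaxed molecules of the two sides, with the left-hand side subtracted; reaction energies are ranked with their signs, the more negative being the lower, and not ranked at 1.0 kcal/mol or less apart; structures are not part of the comparison: reactants and products are the gas-phase ones in both media.

Taken in the gas phase, the reaction energy is -74.9 kcal/mol in the difluoromethyl member's case and -69.8 kcal/mol in the chloro member's; the two differ by 5.1 kcal/mol, with the difluoromethyl member the lower.

For the reaction energy in a conductor-like polarizable continuum model of acetonitrile the calculation returns -70.3 kcal/mol for the difluoromethyl member and -68.2 kcal/mol for the chloro member: the difluoromethyl member is lower in reaction energy by 2.1 kcal/mol.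

The difference, the chloro member's reaction energy less the difluoromethyl member's, is what a formal exchange would cost or give: the chloro member's reaction forwards together with the difluoromethyl member's backwards.

From the gas phase to the conductor-like model of acetonitrile, +4.6 kcal/mol is the shift of the difluoromethyl member's reaction energy and +1.6 kcal/mol that of the chloro member's; with its sign, the difference is +5.1 kcal/mol before and +2.1 kcal/mol after the change, 3.0 kcal/mol apart.

For this class the count runs over 570 pairs, which draw on 377 reactions: this change of medium shifts a reaction energy by 6.7 kcal/mol and the difference within a pair by 1.4 kcal/mol, median sizes; in eight pairs out of ten the difference changes by at most 3.1 kcal/mol; of 447 pairs with a lower member in the gas phase, that member is still the lower in the conductor-like model of acetonitrile in 399, the other one in 4, and the call is too close in 44; this pair is part of that count.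

If a further pair from the class is to be judged, the difference in the gas phase is kept as the estimate in the conductor-like model of acetonitrile, with 3.1 kcal/mol either way covering eight cases out of ten; the ranking is kept in 399 of 447 ranked pairs; for a single reaction energy the median shift is 6.7 kcal/mol, two times the difference's 1.4 kcal/mol or more; agreement between the two settings is counted; the accuracy of the continuum model is a separate matter.

This pair: a change of 3.0 kcal/mol in the difference, within the 3.1 kcal/mol that covers eight pairs in ten; the difluoromethyl member stays the lower member, in the gas phase and in the conductor-like model of acetonitrile.

How often such an estimate holds was counted on some computed cases of the class; for further cases it may hold less often.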